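Read `C/[CH:2]=[N+:7](/C)[O-:8].CCS(=O)(=O)[C:6]#[N:4]>>CCS(=O)(=O)[C:6]1=[N:4][C@H:2](C)[N:7](C)[O:8]1` for the bonds to be made and broken: C2-N4 forms, O8-C6 forms, and no bond is drawn as broken. As drawn, from left to right, this step is a 1,3-dipolar cycloaddition of a nitrone to a nitrile.

The nitrone is `C/[CH:2]=[N+:7](/C)[O-:8]`. Its carbon, C2, carries one methyl group and one hydrogen and is double-bonded to N7. N7 carries a second methyl group and is also bonded to O8. The drawing puts a formal positive charge on N7 and a formal negative charge on O8. O8 has no other substituent: it is the bare oxygen end of the three-atom unit C2, N7, O8.

The nitrile is `CCS(=O)(=O)[C:6]#[N:4]`, ethanesulfonyl cyanide. C6 is the nitrile carbon, triple-bonded to N4, and its one other neighbour is the sulfur of an ethylsulfonyl group. That sulfur holds two doubly bonded oxygens and an ethyl chain. N4 is the bare end of the cyano group and has C6 as its one neighbour.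

Matching the ends of the two molecules by their labels, the methyl-bearing carbon C2 goes to the bare nitrogen N4, and the bare oxygen O8 goes to the sulfonyl-bearing carbon C6. Both C2-N4 and O8-C6 form in the same step.

The product is `CCS(=O)(=O)[C:6]1=[N:4][C@H:2](C)[N:7](C)[O:8]1`. Walk round its ring and you pass C6, N4, C2, N7 and O8 and arrive back at C6: five atoms in all. In this ring C2-N7 drops to a single bond. N4-C6, a triple bond in the nitrile, stands as a double bond in the product. N7-O8 is drawn as a single bond on both sides, and N7 and O8 carry no formal charge in the product. N7 now has three neighbours joined by single bonds: its methyl group, C2 and O8. The ethylsulfonyl group stays on C6, with the ethyl chain and both sulfur-oxygen bonds drawn alike on both sides. C2 ends up with four different neighbours, namely hydrogen, its methyl group, N4 and N7, and the product is drawn with one configuration at that carbon.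

At the saddle point the reacting atoms form a ring of five atoms: C2, N7, O8, C6 and N4.

A bond's progress is the share made of its change in Wiberg bond order from end to end of the path; the energies, electronic, in the gas phase, at B3LYP-D3(BJ)/def2-SVP, count from the complex of the two partners. 15.6 kcal/mol is the barrier, -15.7 kcal/mol the reaction energy. The saddle point has C2-N4 at 2.10 Å (bond order 0.35) and O8-C6 at 1.81 Å (bond order 0.48). 40%: so far, on the mean, the two forming bonds have come at the saddle point; over 68 steps of the class, computed alike, the median is 40%, and the middle eight tenths run from 36% to 41%: this step lies at that median. These steps split at their median reaction energy, -16.6 kcal/mol: the more downhill half has its saddle points at a median of 39%, the other half at 41%: in this class the bonds have come less far at the saddle points of the more downhill steps; this step is of the less downhill half. Its class beside two others computed alike, in the order of their median reaction energies; each gives that median and the median of how far the bonds have come at the saddle points: 37 steps of the kind a 1,3-dipolar cycloaddition of a nitrile ylide to a nitrile: -58.2 kcal/mol, 23%; this step's own class, 68 steps: -16.6 kcal/mol, 40%; 92 steps of the kind an uncatalysed transfer of two hydrogens from an alcohol to an imine: +4.0 kcal/mol, 51%. A next step of this step's class has 4 points to allow for around the class's median: eight of ten or more of its steps keep within that; less far the more downhill that next step is.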